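Which bonds change in this step, how high is its barrier in each of two calculations, and what is to be allowed for on a next step of its class?

In `N[CH:9]1[C:3](=O)[O:6][CH2:1]1>>N[CH:9]=[C:3]=O.[O:6]=[CH2:1]`, an amino group sits on C9, the carbon next to the carbonyl carbon C3, and C1 is a methylene carbon bonded to the ring oxygen O6. The steps of one class all share one pattern of changing bonds between the same elements; in this step a carbon-carbon bond breaks, a carbon-oxygen bond breaks, a carbon-carbon single bond becomes a double bond and a carbon-oxygen single bond becomes a double bond; the members are steps that start from one molecule, taken from two public data sets and computed anew. For the class it counts which bonds change and which of them share an atom, nothing else in the molecule; no member has more than 9 non-hydrogen atoms.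

The reactant `N[CH:9]1[CH2:1][O:6][C:3]1=O` is a four-membered cyclic ester, its ring made up of C9, C3, O6 and C1, and C9 also bears one hydrogen. Two ring bonds break, C9-C1 and C3-O6, and these two share no atom, so the one molecule gives two. C9-C3 rises to a double bond and C1-O6 rises to a double bond. At the saddle point the reacting atoms form a ring of four atoms. The new molecules are an amino-substituted ketene `N[CH:9]=[C:3]=O`, where C3 now bears two double bonds, one of them to C9, and formaldehyde `[CH2:1]=[O:6]`, where O6 is the carbonyl oxygen on C1.

Counted from the minimum at the reactant end of the path: electronic energies, gas phase, geometries from B3LYP-D3(BJ)/def2-SVP throughout. From B3LYP-D3(BJ)/def2-SVP to ωB97M-V/def2-TZVP this step's barrier goes from 51.4 kcal/mol to 57.9 kcal/mol: by +6.5 kcal/mol. For that change the class's median is +3.8 kcal/mol over 99 steps computed alike; eight of ten lie between +1.7 kcal/mol and +5.4 kcal/mol; this step lies over the upper end of that span. What carries over to a next step computed alike is the barrier at B3LYP-D3(BJ)/def2-SVP plus the class's median, with an allowance of 2.1 kcal/mol, as an estimate of the barrier at ωB97M-V/def2-TZVP: in the class itself that held for eight of ten or more of the steps. If nothing is added, this step's barrier at B3LYP-D3(BJ)/def2-SVP is 6.5 kcal/mol off the one at ωB97M-V/def2-TZVP; with the median added the sum reads 55.2 kcal/mol and misses by 2.7 kcal/mol: outside the allowance. This step belongs to the 99 steps counted.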